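I start from the drawing. `C[N:8](C1CCCCC1)[CH:1]1[CH2:6][CH2:7][N:4]([c:2]2sc3c([N+](=O)[O-])cc(C(F)(F)F)cc3c(=O)[n:3]2)[CH2:5][CH2:9]1` I begin at the far end, on the benzene ring. It carries a nitro group and a trifluoromethyl group. The nitro group sits on the carbon beside the carbon that holds the sulfur. The benzene ring is fused to a neighbouring ring that contains the sulfur, a carbonyl carbon, N3 and C2. C2 is bonded to the sulfur and to N3, and it also carries N4. With N4 I enter the piperidine. N4 has C7 and C5 as ring neighbours. C7 leads to C6, C5 leads to C9, and C6 and C9 meet at C1. C1 sits opposite N4 and carries N8. N8 holds a methyl group and a cyclohexyl ring.

What happens here is a piperidine ring leaving its chair. The atoms that move are C6-C7-N4-C5-C9-C1. The fused rings hang from N4, and the amine hangs from C1, at opposite corners of that ring. The neural network potential OrbMol v2 yielded the geometries and energies.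

The drawing leaves several things open. Which way does N8 point from C1 at the start? What shapes does the ring take at the two ends of the path? How far does the ring pucker change along the way? Does N4 stay pyramidal or go flat? Does the link N4-C2 stay flat at the top? How high is the top, and where does the path end?

I take these in turn. The chair is the one in which N8 on C1 is equatorial. The two minima are a chair and a twist-boat. The total pucker of the ring is 0.60 Å in the chair, 0.65 Å at the top and 0.78 Å in the twist-boat. The potential approximates ωB97M-V with def2-TZVPD. Now I turn to N4. In the chair the total of the bond angles around N4 is about 355°, at the top 360°, in the twist-boat about 360°. The departure from flat about N4-C2 is about 5° at the top.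

Then I go to the energies. Gas-phase electronic energy is meant, counted from the starting minimum. The path climbs to a saddle point 6.8 kcal/mol above the start. The path was followed from a single initial conformer. Counted from the start, the final form is 4.8 kcal/mol higher. That leaves a barrier of 2.0 kcal/mol for the way back. This is the first leg of a ring inversion; the way on to the other chair was not computed.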